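`F[C:6]F.COC(=O)[C:8](F)=[CH2:4]`

The bonds to make are C6-C4 and C6-C8, and the one to give up is the double-bond part of C4-C8: `F[C:6]F.COC(=O)[C:8](F)=[CH2:4]>>COC(=O)[C@:8]1(F)[C:6](F)(F)[CH2:4]1`. As drawn, from left to right, this step is an addition of a singlet carbene to an alkene (cyclopropanation). Two molecules stand on the left. `F[C:6]F` is difluorocarbene, whose carbon C6 carries two fluorines and has no other bond as drawn, with no formal charge written on it. `[CH2:4]=[C:8](F)C(=O)OC` is a fluorinated acrylate methyl ester, an alkene with a methylene end at C4 and, at C8, a fluorine and the methyl ester group. One molecule stands on the right, `COC(=O)[C@@:8]1(F)[CH2:4][C:6]1(F)F`, a trifluorinated cyclopropane carrying a methyl ester, its three-membered ring made of carbon alone. C4-C8 drops to a single bond and forms one side of that ring. C6 has four bonds as drawn on the right, where on the left it has two. The ring's fluorines are spread over two carbons, a pair on C6 and a single one on C8, and C4 is the ring's methylene carbon. C8 is drawn with a defined configuration on the right, and the left side has no stereocentre. The non-hydrogen atoms balance: three and seven on the left, ten on the right. A single level serves throughout, B3LYP-D3(BJ)/def2-SVP in the gas phase, for geometries and harmonic frequencies too; a reaction energy here is the product side's energy less the reactant side's, taken between the separate, relaxed molecules of the two sides; the class is one in which two molecules become one; each species counts as an ideal gas at 1 atm, 298.15 K. This step's reaction energy is -48.2 kcal/mol in electronic energy and -32.2 kcal/mol in free energy: a correction of +16.0 kcal/mol. +13.3 kcal/mol is the entropy term by itself: two freely moving molecules have become one, which trades translation and rotation for vibration; zero-point energy and thermal enthalpy make up the other +2.7 kcal/mol of the correction. Whatever the class, over 22,021 computed steps in which two molecules become one, the largest with 28 non-hydrogen atoms, the median of the corrections is +18.1 kcal/mol and four in five fall between +16.1 kcal/mol and +19.7 kcal/mol; for a step whose class is not counted, that gives: electronic reaction energy plus 18.1 kcal/mol, margin 2.0 kcal/mol. That margin comes from the classes counted, most of them cycloadditions, and does not hold for every class: many steps that join two molecules add only about 15 kcal/mol. The 134 steps counted for this class have their median correction at +16.7 kcal/mol, and four in five of the corrections lie between +16.1 kcal/mol and +17.2 kcal/mol; this step lies under that range. For a further step of the class: add 16.7 kcal/mol to its electronic reaction energy to obtain the one in free energy; margin 0.6 kcal/mol, that range's farthest reach from its median; a margin here is on the correction alone, not on the reaction energy's own accuracy. On this step the coarser rule gives -30.1 kcal/mol against -32.2 kcal/mol computed: 2.1 kcal/mol apart, outside the coarser rule's margin of 2.0 kcal/mol. The class's rule yields -48.2 kcal/mol plus 16.7 kcal/mol, that is -31.5 kcal/mol, and leaves 0.7 kcal/mol to the computed -32.2 kcal/mol: outside the class's margin of 0.6 kcal/mol; the nearer estimate is the class's.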